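Your question was this: in the sulfoxide `C[S@@:7](=[O:4])[C:6](C)(C)[CH2:10]CC1CC1`, which hydrogen does the sulfinyl oxygen take when the molecule splits, one from the methylene group or one from a methyl group?

Let us read the drawing slowly. Sulfur S7 carries a methyl group and the oxygen O4, and it is bonded to the carbon C6. Besides sulfur, C6 holds two methyl groups and a methylene carbon, and that methylene carbon leads through a second methylene group to a cyclopropyl ring. C6 has no hydrogen of its own, so any hydrogen that travels to O4 must come from one of its three carbon neighbours, and these are of two kinds.

Here is the fork. The methylene hydrogen path is drawn as `C[S@@:7](=[O:4])[C:6](C)(C)[CH2:10]CC1CC1>>C[S:7][OH:4].C[C:6](C)=[CH:10]CC1CC1`. In it H10-O4 forms, while H10-C10 and C6-S7 break. The methyl hydrogen path is drawn as `C[S@:7](=[O:4])[C:6](C)(CCC1CC1)[CH3:3]>>C[S:7][OH:4].C[C:6](CCC1CC1)=[CH2:3]`. In it H3-O4 forms, while H3-C3 and C6-S7 break. The sulfoxides in these two drawings are mirror images, but the hand at sulfur is arbitrary: either enantiomer can take either path. Both paths give the small sulfur product `CSO`. They part in the alkene: the methylene hydrogen path leaves `C[C:6](C)=[CH:10]CC1CC1`, with its double bond between C6 and C10, and the methyl hydrogen path leaves `[CH2:3]=[C:6](C)CCC1CC1`, with its double bond between C6 and C3.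

Someone looking only at these drawings might weigh the two alkenes. The forecaster reasoned that removing the methylene hydrogen would build a double bond carrying three alkyl groups, and that removing a methyl hydrogen would build only a terminal double bond carrying two. The forecaster expected that part of this stabilisation would already be felt at the transition state. The forecaster argued that the tether on C10 would eclipse a methyl group on C6, and that this would carry a penalty. The forecaster judged that the benefit of the alkene would outweigh that penalty, and that the methylene hydrogen path would have the lower barrier.

Now the barriers. The level is ωB97M-V/def2-TZVP//B3LYP-D3(BJ)/def2-SVP in the gas phase, the energies are given in electronic energy and a barrier is counted from the reactant at its lowest located minimum, unless something else is named. The blind forecast that the methylene hydrogen path would have the lower barrier does not hold: the barrier in electronic energy above the reactant at its lowest located minimum at ωB97M-V/def2-TZVP//B3LYP-D3(BJ)/def2-SVP in the gas phase on the methylene hydrogen path, 34.9 kcal/mol, and that on the methyl hydrogen path, 34.4 kcal/mol, are about the same.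

Next we walk to each transition state in turn, and one convention helps here: bond orders are Wiberg bond orders in the IAO basis, at B3LYP-D3(BJ)/def2-SVP. Take the methylene hydrogen first. The optimised structure has 1.32 Å for H10-O4 and 1.30 Å for H10-C10 and 2.52 Å for C6-S7 at the transition state of the methylene hydrogen path. For the migrating hydrogen, H10-O4 has covered 46% of the way to its product bond order, and H10-C10 has covered 48% of the way to its product bond order. Setting that hydrogen's two bonds side by side, H10-C10 and H10-O4 are about equally far along at the transition state of the methylene hydrogen path.

Now the methyl hydrogen. Its saddle point shows 1.30 Å for H3-O4 and 1.32 Å for H3-C3 and 2.51 Å for C6-S7 at the transition state of the methyl hydrogen path. Here H3-O4 has covered 47% of the way to its product bond order, and H3-C3 has covered 49% of the way to its product bond order. Looking again at the migrating hydrogen, at the transition state of the methyl hydrogen path, H3-C3 and H3-O4 are about equally far along.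

Set the two structures side by side. As for the place of each saddle point on its path, the transition state is central in both paths. For the sulfur-carbon bond, the two paths are about the same in the C6-S7 distance and the share of its change in bond order that C6-S7 has made, all at the transition state.

What about the products? The methylene hydrogen path comes to a reaction energy of 17.7 kcal/mol in electronic energy between the separate, relaxed molecules of the two sides at ωB97M-V/def2-TZVP//B3LYP-D3(BJ)/def2-SVP in the gas phase on the methylene hydrogen path. The methyl hydrogen path comes to a reaction energy of 18.7 kcal/mol in electronic energy between the separate, relaxed molecules of the two sides at ωB97M-V/def2-TZVP//B3LYP-D3(BJ)/def2-SVP in the gas phase on the methyl hydrogen path.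

Return now to the barriers, this time with the energies from the geometry step beside them. There, the barrier in electronic energy above the reactant at its lowest located minimum at B3LYP-D3(BJ)/def2-SVP in the gas phase on the methylene hydrogen path, 21.1 kcal/mol, and that on the methyl hydrogen path, 21.8 kcal/mol, are about the same. Back at the home level, the barrier in electronic energy above the reactant at its lowest located minimum at ωB97M-V/def2-TZVP//B3LYP-D3(BJ)/def2-SVP in the gas phase of the methyl hydrogen path and that of the methylene hydrogen path lie 0.5 kcal/mol apart, which counts as about the same. For your question about the two hydrogens, the methyl hydrogen path and the methylene hydrogen path lie too close to name a winner.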